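Start with the frontier orbitals of the two molecules on your board, `COC(=O)CC[C:6]#[CH:9].C1CO[BH:2]O1>>COC(=O)CC/[CH:6]=[CH:9]/[B:2]1OCCO1`. Partner A is `[CH:9]#[C:6]CCC(=O)OC`, which bears C6 and C9, and partner B is `[BH:2]1OCCO1`, which bears B2 and H2. Partner A brings the HOMO of partner A at -7.3 eV at B3LYP-D3(BJ)/def2-SVP and the LUMO of partner A at 0.1 eV at B3LYP-D3(BJ)/def2-SVP. Partner B brings the HOMO of partner B at -7.8 eV at B3LYP-D3(BJ)/def2-SVP and the LUMO of partner B at 0.8 eV at B3LYP-D3(BJ)/def2-SVP. Which way round do the orbitals pair up across the two partners? The gap from the HOMO of partner B to the LUMO of partner A at B3LYP-D3(BJ)/def2-SVP, 7.9 eV, is smaller than the gap from the HOMO of partner A to the LUMO of partner B at B3LYP-D3(BJ)/def2-SVP, 8.2 eV.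

The step drawn here, read from left to right, is a hydroboration of an alkyne by a free monomeric borane, boron and hydrogen adding to one side over four centres.

Now read the drawing with me. C9 is the end carbon of the triple bond and carries one hydrogen. C6 carries a chain of two methylene groups leading to the methyl ester group. Partner B is a five-membered ring of boron, two oxygens and two carbons. B2 in that ring holds H2. What has to change? Two bonds form, C9-B2 and C6-H2, and B2-H2 breaks. So you have three questions to keep in mind. How far has each bond come at the saddle point? What does it cost to bend each partner? How high is the climb?

Take the geometry. The optimised structure has lengths of 1.74 Å for C9-B2 and 1.71 Å for C6-H2 and 1.26 Å for B2-H2 at the transition state. It also has a single imaginary frequency of 661i cm-1. What moves in that mode? Of the stretching of the three forming and breaking bonds in the imaginary mode, C6-H2 makes up 83%.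

How far has each bond come? Bond orders are Wiberg bond orders in the IAO basis, at B3LYP-D3(BJ)/def2-SVP. C9-B2 has covered 55% of the way to its product bond order at the transition state. Turn to the other two: C6-H2 has covered 18% of the way to its product bond order, and B2-H2 has covered 30% of the way to its product bond order. At the transition state, C6-H2 is less advanced than C9-B2, and at the transition state, C9-B2 is further along than B2-H2. Where does that place the saddle point on the path? On average the three forming and breaking bonds stand at 34% of their change in bond order at the transition state, and the saddle point is early. Does anything stop along the way? In the calculation, the path has a single stage.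

On to the energies. What follows is electronic energy at ωB97X-D/def2-SVP on geometries from B3LYP-D3(BJ)/def2-SVP in the gas phase, with each barrier counted from the separated molecules, wherever nothing else is named. What does the bending cost you? The electronic distortion energy of partner B at B3LYP-D3(BJ)/def2-SVP in the gas phase, 28.4 kcal/mol, is larger than that of partner A, 11.5 kcal/mol. The bent partners then meet with an electronic interaction energy of -9.9 kcal/mol between the two distorted partners at the transition state at B3LYP-D3(BJ)/def2-SVP in the gas phase. And the climb itself? The calculation gives a 28.8 kcal/mol barrier at ωB97X-D/def2-SVP//B3LYP-D3(BJ)/def2-SVP in the gas phase, in electronic energy, above the separated molecules. Where does the step end? The path closes at `COC(=O)CC/C=C/B1OCCO1`, with a -54.7 kcal/mol reaction energy at ωB97X-D/def2-SVP//B3LYP-D3(BJ)/def2-SVP in the gas phase, in electronic energy, between the separate, relaxed molecules of the two sides.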